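`C[Si](C)(C)[C:3]#[N+:5][O-:8].C[C:7](F)=[CH2:4]`

I start with the bonds. C3-C7 and O8-C4 have to be made in `C[Si](C)(C)[C:3]#[N+:5][O-:8].C[C:7](F)=[CH2:4]>>C[Si](C)(C)[C:3]1=[N:5][O:8][CH2:4][C@:7]1(C)F`. Nothing is drawn as breaking. C3-N5 is drawn triple on the left and double on the right. C7-C4 is drawn double on the left and single on the right. The step drawn here, read from left to right, is a 1,3-dipolar cycloaddition of a nitrile oxide to an alkene.

Now I place the atoms. C3 carries the trimethylsilyl group. N5 sits between C3 and O8. On the left, N5 has the formal positive charge and O8 the formal negative one. On the right, both formal charges are gone. C7 carries a methyl group and a fluorine. C4 is the methylene end of the alkene.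

The drawing pairs C3 with the substituted end, C7, and O8 with the methylene end, C4. I take that pairing as given. The silicon stays on C3. The methyl group and the fluorine stay on C7. None of those bonds is on my list.

The ring on the right has five atoms. Going round it, I pass C3, N5, O8, C4 and C7, and then I am back at C3. C7 ends up with four different neighbours: C3, C4, the methyl carbon and the fluorine.

That settles the drawing. Three questions stay open. Where on the path does the transition state lie? How high is it? Do C3-C7 and O8-C4 change together, or one after the other?

I fix my terms. The level is B3LYP-D3(BJ)/def2-SVP in the gas phase and the energies are given in electronic energy, unless something else is named; a barrier is counted from the complex of the two partners. Bond orders are Wiberg bond orders in the IAO basis.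

I begin at the reactant end of the path and look at the two contacts that become new bonds. 3% into the stretch of the path in which the bonds change, the electronic energy at B3LYP-D3(BJ)/def2-SVP in the gas phase stands at 17.5 kcal/mol above the complex of the two partners; C3-C7 is 2.50 Å long (bond order 0.06), O8-C4 is 2.48 Å long (0.05).

Next I look for the top of the climb. The transition state comes at 39% of the stretch of the path in which the bonds change. Judged by how far the bond changes have come, the transition state is early.

Now the height of that saddle point. The calculation has a barrier in electronic energy above the complex of the two partners at B3LYP-D3(BJ)/def2-SVP in the gas phase that comes to 29.0 kcal/mol. Right beside it stands a barrier in electronic energy above the complex of the two partners at ωB97M-V/def2-TZVP//B3LYP-D3(BJ)/def2-SVP in the gas phase that comes to 31.6 kcal/mol.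

That leaves my third question, so I take each new bond in its turn. C3-C7 is half changed at 46% of the stretch of the path in which the bonds change, and O8-C4 is half changed at 54% of that stretch. Along the path the bonds change in one stage.

Then I move past the transition state and look at the same two bonds again. 96% into the stretch of the path in which the bonds change, the electronic energy at B3LYP-D3(BJ)/def2-SVP in the gas phase stands at 7.5 kcal/mol below the complex of the two partners; C3-C7 is 1.58 Å long (bond order 0.93), O8-C4 is 1.64 Å long (0.85).

The point at 96% of that stretch is not the path's end: its energy stands 10.6 kcal/mol above the minimum at the product end of the path. The step has a reaction energy in electronic energy between the minima at the two ends of the path at B3LYP-D3(BJ)/def2-SVP in the gas phase that comes to -18.1 kcal/mol. This step's reaction energy is better taken from ωB97M-V/def2-TZVP, which on the same geometries gives -26.5 kcal/mol.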